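Which bonds have to be made and broken in `FC(F)(F)[C:5]1=[C:4](c2ccccc2Cl)[CH2:8][N:1]=[N:3][CH2:6]1>>FC(F)(F)[C:5]([C:4](c1ccccc1Cl)=[CH2:8])=[CH2:6].[N:1]#[N:3]`, and what does the calculation make of the step?

C8-N1 and C6-N3 break, and those two cuts separate the nitrogen pair from the carbon skeleton. No pair of atoms that is unbonded on the left of the arrow becomes bonded on the right, so what is made here are new multiple bonds between atoms that are already neighbours. As drawn, from left to right, this step is a retro-Diels-Alder loss of dinitrogen from a 3,6-dihydropyridazine to a diene.

Take the left side of the arrow now. The reactant is one molecule with a six-membered ring of four carbons and two adjacent nitrogens, running C5, C4, C8, N1, N3, C6 and back to C5. Its ring holds two double bonds as drawn, one between C4 and C5, the other between N1 and N3. C8 and C6 are methylene carbons, and each is bonded to one of the two nitrogens. C5 carries the trifluoromethyl group. C4, the neighbouring ring carbon, carries the ortho-chlorophenyl group. Neither side of the arrow has a formal charge.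

The right side holds two molecules. One is dinitrogen, made up of N1 and N3, and N3-N1 becomes a triple bond. The other is the diene, an open chain of the four carbons C8, C4, C5 and C6, with C8 and C6 as its methylene ends and C4 and C5 as its inner carbons. C8-C4 rises to a double bond, and C5-C6 rises to a double bond. C4-C5 drops to a single bond.

Both reaction energies are taken between the separate, relaxed molecules of the two sides, the reactant side's energy being taken off the product side's; in this class one molecule becomes two; everything here is at B3LYP-D3(BJ)/def2-SVP in the gas phase, the geometries and harmonic frequencies too. This step's reaction energy: -28.7 kcal/mol in electronic energy, -32.7 kcal/mol with zero-point energy; the correction is -4.0 kcal/mol. Splitting one molecule into two turns some vibrations into free motion; each vibration holds zero-point energy even at absolute zero, and the product side carries less of that energy. Class aside, over 8,144 computed steps in which one molecule becomes two, none larger than 24 non-hydrogen atoms, the corrections have their median at -3.8 kcal/mol; -5.0 kcal/mol to -2.4 kcal/mol holds four in five; without a class to go by, the estimate is the electronic reaction energy less 3.8 kcal/mol, give or take 1.4 kcal/mol. -4.0 kcal/mol is the median correction of 345 counted steps of this one class; four in five of them lie from -4.3 kcal/mol to -3.7 kcal/mol; this step's own correction lies inside that range. To estimate the reaction energy with zero-point energy of a further step of this class, take 4.0 kcal/mol off its electronic reaction energy and allow 0.3 kcal/mol, as far as that range reaches from the median; what the margin covers is the correction's spread, not the error of a reaction energy. For this step the coarser estimate is -32.5 kcal/mol, the computed value -32.7 kcal/mol: 0.2 kcal/mol away, inside the coarser rule's margin of 1.4 kcal/mol. With the class's median, -28.7 kcal/mol less 4.0 kcal/mol, the estimate for this step, -32.7 kcal/mol, meets the computed value to the tenth; here the class's rule comes nearer. On the same geometries the more reliable ωB97M-V/def2-TZVP gives this step an electronic reaction energy of -35.2 kcal/mol.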